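Let us start at the board with what the forecaster could see and what it could not. It had the structures, the bonds that change, the level, the medium and the question. It had no number of the calculation. Here is the drawing it worked from, with the reacting atoms labelled: `CO[C:11]1=[CH:10][C@@:1]2(C(F)(F)F)[C:3](=O)[O:7][C@@H:6]1[CH:4]=[CH:2]2>>O=[C:3]=[O:7].CO[c:11]1[cH:6][cH:4][cH:2][c:1](C(F)(F)F)[cH:10]1`. The step drawn here, read from left to right, is a retro-Diels-Alder loss of carbon dioxide from the bicyclic adduct of a 2-pyrone and an alkyne.

Let us read that drawing slowly, left side first. C1 is a quaternary carbon: it bears the trifluoromethyl group and is joined to C2, C10 and the carbonyl carbon C3. C3 is bonded to O7, and O7 to C6, which carries a hydrogen and is joined to C4 and C11. The two atoms C3 and O7 therefore form a lactone bridge that spans the carbon ring from C1 across to C6. C11 bears the methoxy group and is double-bonded to C10, and a second double bond joins C2 and C4. Now the right side. C1-C3 and C6-O7 break, and the bridge leaves as carbon dioxide. What stays behind is one aromatic ring, with C10 standing between C1 and the methoxy carbon C11, and with C6 joined only to C4, C11 and its hydrogen.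

The forecaster reasoned that the new aromatic ring and the release of carbon dioxide would both favour the products. The forecaster concluded that the transition state should be early. It expected C6-O7 to be the longer of the two breaking bonds at that point. It reasoned that oxygen should leave readily as the ester carbonyl picks up its second double bond. The forecaster thought that the trifluoromethyl group on C1 should discourage positive character there and keep C1-C3 the shorter bond. The forecaster judged the barrier from other bicyclic lactones that release carbon dioxide.

Now we turn to the calculation. We take geometry first, then how far the bonds have come, and energy at the end. The path runs in one stage, across a saddle with a single imaginary frequency of 612i cm-1. The bridge begins with a C1-C3 distance of 1.56 Å at the reactant end of the path and a C6-O7 distance of 1.46 Å. Those are the two distances to watch as we walk up to the saddle.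

On the carbon side we come to a C1-C3 distance of 1.79 Å at the transition state. The forecast of 2.05 Å for C1-C3 is 0.26 Å longer than the calculated value. On the oxygen side, the optimised structure has a C6-O7 distance of 1.92 Å. The forecast of 2.20 Å for C6-O7 is 0.28 Å longer than the calculated value.

A distance tells us where a bond stands in ångströms, and we also want to ask how far each bond has come. One convention goes on the board for that: by bond order is meant the Wiberg bond order in the IAO basis, by charge the IAO charge, at B3LYP-D3(BJ)/def2-SVP. The bond order of C1-C3 at the transition state, 0.61, is larger than that of C6-O7, 0.45. Measured against the whole journey of each bond, C1-C3 stands at 31% of its change in bond order at the transition state, and C6-O7 stands at 50% of its change in bond order. In the motion across the saddle, C1-C3 makes up 47% of the stretching of the two breaking bonds in the imaginary mode, and C6-O7 makes up 53% of the stretching of the two breaking bonds in the imaginary mode. At the transition state, C6-O7 is further along than C1-C3, with a synchronicity of 0.77 at the transition state. On average the two breaking bonds stand at 40% of their change in bond order at the transition state. The blind forecast that the transition state would be early does not hold: this is a central transition state.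

Let us also look around the rest of the skeleton at that same point. In the carbon ring we see a C2-C4 bond order of 1.69 at the transition state, a C10-C11 bond order of 1.61 and a C4-C6 bond order of 1.19. Beside them stand a C1-C2 bond order of 1.10, a C1-C10 bond order of 1.07 and a C6-C11 bond order of 1.11. The leaving fragment has an O7-C3 bond order of 1.41.

That leaves the energies, and we write down the convention for them before any value. Energies are given in electronic energy with zero-point energy at M06-2X/def2-TZVP//B3LYP-D3(BJ)/def2-SVP in the gas phase, unless something else is named, and a barrier is counted from the reactant at its lowest located minimum. Between the two ends of the step stands a -49.1 kcal/mol reaction energy in electronic energy with zero-point energy between the separate, relaxed molecules of the two sides at M06-2X/def2-TZVP//B3LYP-D3(BJ)/def2-SVP in the gas phase. The climb comes out as a 20.4 kcal/mol barrier in electronic energy with zero-point energy above the reactant at its lowest located minimum at M06-2X/def2-TZVP//B3LYP-D3(BJ)/def2-SVP in the gas phase. The blind forecast of 28.0 kcal/mol for the barrier in electronic energy with zero-point energy above the reactant at its lowest located minimum at M06-2X/def2-TZVP//B3LYP-D3(BJ)/def2-SVP in the gas phase lies 7.6 kcal/mol over the calculated value.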